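`FC(F)[C:8]1=[CH:1][C@@H:5]([B:9]2OCCO2)[CH:2]=[CH:7]1`

Let us start at the board with the drawing alone. We have a five-membered carbon ring. The boron group is a second five-membered ring, made of boron, two oxygens and two carbons. C5 is the saturated ring carbon, and it carries a hydrogen and B9. Its ring neighbours are C1 and C2, each with one hydrogen. The difluoromethyl group stands on C8, which is bonded to C1 and to C7.

Here is the step as we draw it: `FC(F)[C:8]1=[CH:1][C@@H:5]([B:9]2OCCO2)[CH:2]=[CH:7]1>>FC(F)[C:8]1=[CH:7][C@H:2]([B:9]2OCCO2)[CH:5]=[CH:1]1`. Reading both sides, we see that B9-C5 breaks and B9-C2 forms. C5-C1 rises to a double bond, and C7-C8 rises to a double bond. C2-C7 drops to a single bond, and C8-C1 drops to a single bond.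

The step drawn here, read from left to right, is a [1,5]-sigmatropic shift of a boryl group around a cyclopentadiene ring. The two sides of this step are mirror images of one molecule, which a drawing without stereo marks does not show: the step is degenerate.

What would one expect from the structures alone? The forecaster expected an empty boron orbital to give a stabilised three-centre interaction in the bridged geometry. The forecaster reasoned that the five-membered ring would hold C5 and C2 close together. The forecaster reasoned that the two oxygens would partly quench that boron orbital and raise the barrier. The difluoromethyl group on C8 was thought to raise it further. For the two ends, the forecaster reasoned that both would share one connectivity pattern, and that their electronic energies should coincide.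

Now we need a convention. Energies are given in electronic energy at ωB97M-V/def2-TZVP//B3LYP-D3(BJ)/def2-SVP in the gas phase and a barrier is counted from the reactant at its lowest located minimum, unless something else is named. The calculation gives a 13.7 kcal/mol barrier at ωB97M-V/def2-TZVP//B3LYP-D3(BJ)/def2-SVP in the gas phase, in electronic energy, above the reactant at its lowest located minimum. The blind forecast of 16.0 kcal/mol for the barrier in electronic energy above the reactant at its lowest located minimum at ωB97M-V/def2-TZVP//B3LYP-D3(BJ)/def2-SVP in the gas phase came out 2.3 kcal/mol too high.

We can now walk through the kinds of energy for this one saddle point. With zero-point energy we write a 13.1 kcal/mol barrier at ωB97M-V/def2-TZVP//B3LYP-D3(BJ)/def2-SVP in the gas phase, in electronic energy with zero-point energy, above the reactant at its lowest located minimum. Enthalpy is our next stop, with a 12.6 kcal/mol barrier at ωB97M-V/def2-TZVP//B3LYP-D3(BJ)/def2-SVP in the gas phase, in enthalpy, above the reactant at its lowest located minimum. Free energy comes next, and here we write a 14.4 kcal/mol barrier at ωB97M-V/def2-TZVP//B3LYP-D3(BJ)/def2-SVP in the gas phase, in free energy (harmonic, 1 atm), above the reactant at its lowest located minimum. Changing the standard state, we write a 14.4 kcal/mol barrier at ωB97M-V/def2-TZVP//B3LYP-D3(BJ)/def2-SVP in the gas phase, in free energy (harmonic, 1 M), above the reactant at its lowest located minimum.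

Grimme's treatment of low modes places each vibration's entropy between that of a harmonic oscillator and that of a free rotor, closer to the rotor the softer the vibration, while zero-point energy and enthalpy stay harmonic. With that treatment we have a 13.8 kcal/mol barrier at ωB97M-V/def2-TZVP//B3LYP-D3(BJ)/def2-SVP in the gas phase, in free energy (low modes after Grimme, 1 atm), above the reactant at its lowest located minimum. Changing the standard state once again, we have a 13.8 kcal/mol barrier at ωB97M-V/def2-TZVP//B3LYP-D3(BJ)/def2-SVP in the gas phase, in free energy (low modes after Grimme, 1 M), above the reactant at its lowest located minimum.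

Now we keep the geometries and change the functional. One set of structures, the saddle point and the minima on both sides as optimised at B3LYP-D3(BJ)/def2-SVP, gives a barrier in electronic energy above the reactant at its lowest located minimum in the gas phase of 13.5 kcal/mol at B3LYP-D3(BJ)/def2-SVP, 11.9 kcal/mol at M06-2X/6-31G(d), 11.5 kcal/mol at PBE0-D3(BJ)/def2-TZVP, 12.9 kcal/mol at ωB97X-D/def2-SVP and 13.7 kcal/mol at ωB97M-V/def2-TZVP. Let us set each against the geometry's own level. Going from B3LYP-D3(BJ)/def2-SVP to M06-2X/6-31G(d)//B3LYP-D3(BJ)/def2-SVP, in electronic energy in the gas phase, lowers the barrier, counted from the reactant at its lowest located minimum, by 1.6 kcal/mol. In the same way, going from B3LYP-D3(BJ)/def2-SVP to PBE0-D3(BJ)/def2-TZVP//B3LYP-D3(BJ)/def2-SVP, in electronic energy in the gas phase, lowers the barrier, counted from the reactant at its lowest located minimum, by 2.0 kcal/mol. For the last of the three, going from B3LYP-D3(BJ)/def2-SVP to ωB97X-D/def2-SVP//B3LYP-D3(BJ)/def2-SVP, in electronic energy in the gas phase, moves the barrier, counted from the reactant at its lowest located minimum, by 0.6 kcal/mol: the two values count as about the same.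

Where does the step lead? The path ends with a reaction energy of -0.7 kcal/mol at ωB97M-V/def2-TZVP//B3LYP-D3(BJ)/def2-SVP in the gas phase, in electronic energy, between the minima at the two ends of the path. The two species show a reaction energy of -0.6 kcal/mol at ωB97M-V/def2-TZVP//B3LYP-D3(BJ)/def2-SVP in the gas phase, in electronic energy, between the reactant and the product, each at its lowest located minimum. The geometry's own functional yields a reaction energy of -0.3 kcal/mol at B3LYP-D3(BJ)/def2-SVP in the gas phase, in electronic energy, between the minima at the two ends of the path. The blind forecast of 0.0 kcal/mol for the reaction energy in electronic energy between the reactant and the product, each at its lowest located minimum at ωB97M-V/def2-TZVP//B3LYP-D3(BJ)/def2-SVP in the gas phase came out 0.6 kcal/mol too high, which counts as a hit.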